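Notes to self on this rearrangement, starting from what is drawn. The reactant is `C/[CH:1]=[CH:8]\[CH2:5][O:9]/[CH:2]=[CH:3]/C1CC1`, the product `C[C@@H:1]([CH:8]=[CH2:5])[C@@H:3](C1CC1)[CH:2]=[O:9]`. The reacting atoms run as one chain: C1, C8, C5, O9, C2, C3. C1 carries a methyl group and is doubly bonded to C8, with the cis arrangement across that double bond. C5 is a methylene group bonded to the ether oxygen O9. On the other side of O9 comes C2, doubly bonded to C3, and C3 carries a cyclopropyl ring, trans across that double bond. So both ends of the chain bear a substituent.

What has to happen, read from the two drawings. C3-C1 forms between the chain ends. O9-C5 breaks. C2-O9 rises to a double bond, which gives the aldehyde. C5-C8 rises to a double bond, which gives the terminal vinyl group. C3-C2 drops to a single bond, and C8-C1 drops to a single bond. At the transition state the reacting atoms form a ring of six atoms, and its shape is boat.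

Now what one would say from the structures alone. The forecaster reasoned that the boat shape brings the methyl and cyclopropyl groups close to each other and to the ring, but was mistaken that they crowd each other: with the methyl cis and the cyclopropyl trans, the boat has each facing a hydrogen across the forming bond. It expected the supposed crowding to make the boat path costlier than a chair alternative, so the barrier should come out above that of a simple parent system. For the sequence, the forecaster argued that in this kind of pericyclic step the carbon-oxygen bond would give way while the new carbon-carbon bond is still long. The forecaster thought that the alkyl groups on C1 and C3 would loosen the carbon-oxygen bond further. Even so, it expected a single event with no intermediate. The forecaster judged that the transition state should lie midway between reactant and product, since breaking would be advanced while forming would trail.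

On to the path itself. Two conventions before any number: unless something else is named, an energy here is an electronic energy at B3LYP-D3(BJ)/def2-SVP in the gas phase, and a barrier is counted from the minimum at the reactant end of the path; and the bond orders are of Wiberg's kind, in the IAO basis.

I start at the reactant end of the stretch and look at the distance between the chain ends and at the ether bond. 2% into the stretch of the path in which the bonds change, the electronic energy at B3LYP-D3(BJ)/def2-SVP in the gas phase stands at 14.6 kcal/mol above the minimum at the reactant end of the path; C3-C1 is 2.83 Å long (bond order 0.02), O9-C5 is 1.52 Å long (0.85).

Next thing to look at is the top of the profile, same two bonds. 40% into that stretch the energy stands at 29.0 kcal/mol; C3-C1 is 2.54 Å long (bond order 0.24), O9-C5 is 2.06 Å long (0.34). That point is the saddle point: the transition state comes at 40% of the stretch of the path in which the bonds change.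

Where does that place it between the two ends? The blind forecast that the transition state would be central holds: judged by how far the bond changes have come, the transition state is central.

How do the two bonds stand relative to each other? At the top, O9-C5 is further along than C3-C1 at the transition state. Over the whole path, O9-C5 is half changed at 31% of the stretch of the path in which the bonds change, and C3-C1 is half changed at 61% of that stretch. The blind forecast that O9-C5 would change before C3-C1 along the path holds: along the path O9-C5 changes before C3-C1.

On the number of stages: the forecast that the path would run in one stage holds: the path has a single stage.

Last, the height. The path's own profile has a barrier in electronic energy above the minimum at the reactant end of the path at B3LYP-D3(BJ)/def2-SVP in the gas phase that comes to 29.0 kcal/mol. A single-point energy on the same geometries yields a barrier in electronic energy above the minimum at the reactant end of the path at ωB97M-V/def2-TZVP//B3LYP-D3(BJ)/def2-SVP in the gas phase that comes to 35.5 kcal/mol. As for the height named in advance, the blind forecast of 32.0 kcal/mol for the barrier in electronic energy above the minimum at the reactant end of the path at B3LYP-D3(BJ)/def2-SVP in the gas phase came out 3.0 kcal/mol too high.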